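On seeing `[CH2:3]=[N:6]/[C:4](N)=[CH:1]\[OH:9]` next to `[CH3:3]/[N:6]=[C:4](\N)[CH:1]=[O:9]`, the forecaster thought at once of a hydrogen handed round a ring. You can read the bookkeeping off the drawings yourself. H9 sits on O9 in the reactant and on C3 in the product. O9-H9 breaks and C3-H9 forms. Between them, C3-N6 drops to a single bond, N6-C4 rises to a double bond, C4-C1 drops to a single bond, and C1-O9 rises to a double bond. The reacting atoms make a ring of six at the saddle point.

How high did the forecaster expect the barrier to be? The forecaster reasoned that a six-membered ring should offer a favourable geometry for the transfer. It reasoned that the amino group on C4 would push electron density toward C3 (a mistake, since in the reactant that group donates toward C1) and would stabilise the transition state. The forecaster thought the barrier would nevertheless not be trivial, since a bond from carbon to hydrogen would have to be made at a methylene carbon while the bond from oxygen to hydrogen was given up.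

And where did it expect the saddle point to lie? The forecaster judged that the product should be the more stable side, and it expected a clearly exothermic step. The forecaster concluded that the transition state would therefore be early. It expected the oxygen-hydrogen bond to be stretched only a little and the carbon-hydrogen contact to be long.

Bond orders (Wiberg, IAO basis) and IAO charges are ours, at B3LYP-D3(BJ)/def2-SVP on the geometries of the data set of Grambow, Pattanaik and Green, as is any energy named at that level. The saddle point and the energies at B97-D3/def2-mSVP are that set's own: enthalpies in the gas phase, each side as the set optimised it. The set checked that the motion of the imaginary mode fits the bonds that change, and it reports no path followed down from the saddle point. In the set the step runs the other way round, from the side told here as the product; the barrier at the set's level is counted from the set's own energies of the saddle point and of the side told here as the reactant.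

Take the geometry before the energies. What does the bond from oxygen to hydrogen look like? The optimised structures have O9-H9 at 0.98 Å in the reactant and O9-H9 at 1.19 Å at the transition state. For this distance, the forecast of 1.22 Å for O9-H9 is 0.03 Å longer than the calculated value and counts as a hit. Now turn to the other side of H9. At the saddle point you find C3-H9 at 1.46 Å, to be set against C3-H9 at 1.11 Å in the product. The blind forecast of 1.45 Å for C3-H9 at the transition state is 0.01 Å shorter than the calculated value and counts as a hit.

How do the bond orders share out at the saddle point? For the two bonds to H9 the analysis returns an O9-H9 bond order of 0.50 and a C3-H9 bond order of 0.37. The four bonds of the framework come next: a C3-N6 bond order of 1.39, an N6-C4 bond order of 1.41 and a C4-C1 bond order of 1.28. The carbonyl end shows a C1-O9 bond order of 1.36. Counted as shares, O9-H9 has made 42% of its change in bond order, and C3-H9 has made 39% of its change in bond order. O9-H9 and C3-H9 are about equally far along at the transition state. As to where the saddle point stands between the two sides, the blind forecast that the transition state would be early does not hold: the transition state is central.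

Now the energies. What does the step release? The calculation gives a reaction energy of -29.4 kcal/mol. The way back has a reverse barrier of 37.9 kcal/mol above the product. In the forward direction you have a barrier of 8.5 kcal/mol above the reactant. On that height, the blind forecast of 22.0 kcal/mol for the barrier lies 13.5 kcal/mol over the calculated value.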